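The step as drawn is `[CH:5]#[N+:8][CH2-:3].N#CC[C:6]1=[CH:1]CCCC1>>N#CC[C@@:6]12CCCC[C@@H:1]1[CH:5]=[N:8][CH2:3]2`. Two bonds have to be made, C5-C1 and C3-C6, and none is drawn as breaking, while C1-C6 drops to a single bond and C5-N8 drops from a triple to a double bond. C5 and C3 are the two carbon ends of the chain around N8. C1 and C6 are the two carbons of the ring double bond, and C6 also carries the side chain with the cyano group. Read off the drawing, the product holds a five-membered ring of C1, C5, N8, C3 and C6, fused along C1-C6 to the six-membered ring. As drawn, from left to right, this step is a 1,3-dipolar cycloaddition of a nitrile ylide to an alkene.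

Before trusting any barrier for this step, ask what has to be known. Where was the saddle point located? It and the minima on both sides were optimised at B3LYP-D3(BJ)/def2-SVP, and each other level named here is a single point on those geometries. From what zero, and in which energy, is a barrier counted? Unless something else is named, barriers are counted from the separated molecules and given in electronic energy, in the gas phase, at B3LYP-D3(BJ)/def2-SVP.

Is a barrier then a property of the step alone, or of the step and a level? How large is each shift, and in which direction? Start with the dispersion term. At B3LYP-D3(BJ)/def2-SVP, in electronic energy, the D3(BJ) dispersion term lowers the barrier, counted from the separated molecules, by 8.6 kcal/mol. What of M06-2X/6-31G(d)? From B3LYP-D3(BJ)/def2-SVP to M06-2X/6-31G(d)//B3LYP-D3(BJ)/def2-SVP the barrier, counted from the separated molecules, moves by 0.4 kcal/mol: the two values count as about the same; both barriers are in electronic energy in the gas phase. And ωB97X-D/def2-SVP? From B3LYP-D3(BJ)/def2-SVP to ωB97X-D/def2-SVP//B3LYP-D3(BJ)/def2-SVP the barrier, counted from the separated molecules, rises by 2.7 kcal/mol; both barriers are in electronic energy in the gas phase. What happens at ωB97X-D/6-311+G(d,p), where the basis set is changed once more? From B3LYP-D3(BJ)/def2-SVP to ωB97X-D/6-311+G(d,p)//B3LYP-D3(BJ)/def2-SVP the barrier, counted from the separated molecules, rises by 2.8 kcal/mol; both barriers are in electronic energy in the gas phase.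

Shifts alone leave a gap, since a paper quotes barriers, so the values themselves are still to come. For the geometry's own level, the calculation gives a barrier of 8.8 kcal/mol above the separated molecules, in electronic energy at B3LYP-D3(BJ)/def2-SVP in the gas phase. Second in the same order stands a barrier of 17.4 kcal/mol above the separated molecules, in electronic energy at B3LYP/def2-SVP//B3LYP-D3(BJ)/def2-SVP in the gas phase. Third comes a barrier of 9.2 kcal/mol above the separated molecules, in electronic energy at M06-2X/6-31G(d)//B3LYP-D3(BJ)/def2-SVP in the gas phase. Fourth, the saddle point carries a barrier of 11.5 kcal/mol above the separated molecules, in electronic energy at ωB97X-D/def2-SVP//B3LYP-D3(BJ)/def2-SVP in the gas phase. Fifth stands a barrier of 11.6 kcal/mol above the separated molecules, in electronic energy at ωB97X-D/6-311+G(d,p)//B3LYP-D3(BJ)/def2-SVP in the gas phase.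

What about the other end of the step, where both new bonds are complete? The same question applies there, level by level. The geometry's own level assigns the step a -67.5 kcal/mol reaction energy between the separate, relaxed molecules of the two sides, in electronic energy at B3LYP-D3(BJ)/def2-SVP in the gas phase. Second stands a -58.4 kcal/mol reaction energy between the separate, relaxed molecules of the two sides, in electronic energy at B3LYP/def2-SVP//B3LYP-D3(BJ)/def2-SVP in the gas phase. Third comes a -77.8 kcal/mol reaction energy between the separate, relaxed molecules of the two sides, in electronic energy at M06-2X/6-31G(d)//B3LYP-D3(BJ)/def2-SVP in the gas phase. Fourth, the step has a -76.7 kcal/mol reaction energy between the separate, relaxed molecules of the two sides, in electronic energy at ωB97X-D/def2-SVP//B3LYP-D3(BJ)/def2-SVP in the gas phase. Fifth stands a -75.1 kcal/mol reaction energy between the separate, relaxed molecules of the two sides, in electronic energy at ωB97X-D/6-311+G(d,p)//B3LYP-D3(BJ)/def2-SVP in the gas phase.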